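Start from the drawing, `COC/[CH:7]=[CH:3]/[CH:2]=[CH2:4].C/[CH:6]=[CH:8]/[N+](=O)[O-]>>COC[C@@H:7]1[CH:3]=[CH:2][CH2:4][C@H:6](C)[C@H:8]1[N+](=O)[O-]`, and ask what sits on each reacting atom. C8 carries the nitro group, and C6, its partner in the double bond, carries a methyl group. In the other molecule C7 carries a methoxymethyl group and C4 is a methylene end; C3 and C2 lie between them and carry hydrogens. Two bonds form, C4-C6 and C7-C8, and they close a six-membered ring; C2-C3 rises to a double bond and C2-C4, C3-C7 and C6-C8 drop to single bonds. As drawn, from left to right, this step is a Diels-Alder reaction. The saddle point in the calculation is the exo one, with the nitro group as reference, and its reacting atoms form a ring of six atoms.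

So what is "the barrier" of this step? Which kind of energy is meant, and from which zero is it counted? Before any number is trusted, its terms need fixing: energies are given in electronic energy at ωB97M-V/def2-TZVP//B3LYP-D3(BJ)/def2-SVP in the gas phase and a barrier is counted from the separated molecules, unless something else is named. On that footing the step has a 14.3 kcal/mol barrier in electronic energy above the separated molecules at ωB97M-V/def2-TZVP//B3LYP-D3(BJ)/def2-SVP in the gas phase.

That is one figure under one convention. What has to be known next is how it moves when the kind of energy changes. What do the vibrations do to it? With zero-point energy the step shows a 16.6 kcal/mol barrier in electronic energy with zero-point energy above the separated molecules at ωB97M-V/def2-TZVP//B3LYP-D3(BJ)/def2-SVP in the gas phase. And the thermal terms? Enthalpy then brings a 15.6 kcal/mol barrier in enthalpy above the separated molecules at ωB97M-V/def2-TZVP//B3LYP-D3(BJ)/def2-SVP in the gas phase. What does the count look like in free energy? The harmonic treatment brings a 30.5 kcal/mol barrier in free energy (harmonic, 1 atm) above the separated molecules at ωB97M-V/def2-TZVP//B3LYP-D3(BJ)/def2-SVP in the gas phase.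

A sceptic asks next how the soft vibrations are handled. The treatment of low modes after Grimme places the entropy of each vibration between that of a harmonic oscillator and that of a free rotor, closer to the rotor the softer the vibration, and leaves zero-point energy and enthalpy harmonic. Treated that way, the saddle point shows a 31.1 kcal/mol barrier in free energy (low modes after Grimme, 1 atm) above the separated molecules at ωB97M-V/def2-TZVP//B3LYP-D3(BJ)/def2-SVP in the gas phase. Which standard state is meant? At the molar one the harmonic treatment brings a 28.6 kcal/mol barrier in free energy (harmonic, 1 M) above the separated molecules at ωB97M-V/def2-TZVP//B3LYP-D3(BJ)/def2-SVP in the gas phase. The Grimme treatment at that state brings a 29.2 kcal/mol barrier in free energy (low modes after Grimme, 1 M) above the separated molecules at ωB97M-V/def2-TZVP//B3LYP-D3(BJ)/def2-SVP in the gas phase.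

All of these count from the separated molecules. Must the count start there? The two partners also form a complex, a minimum at the reactant end of the path. That zero brings a 19.1 kcal/mol barrier in electronic energy above the complex of the two partners at ωB97M-V/def2-TZVP//B3LYP-D3(BJ)/def2-SVP in the gas phase. In the Grimme free energy the same zero brings a 22.4 kcal/mol barrier in free energy (low modes after Grimme, 1 atm) above the complex of the two partners at ωB97M-V/def2-TZVP//B3LYP-D3(BJ)/def2-SVP in the gas phase. How far apart do the two zeros lie? Counted from the complex of the two partners the barrier in electronic energy at B3LYP-D3(BJ)/def2-SVP in the gas phase is 7.4 kcal/mol higher than counted from the separated molecules. Keep basis-set superposition in mind: with a double-zeta basis, partners that sit close use each other's basis functions, so the complex and the saddle point both come out a few kcal/mol too low relative to the separated molecules.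

Where does the step lead? The path has a -37.1 kcal/mol reaction energy in electronic energy between the minima at the two ends of the path at B3LYP-D3(BJ)/def2-SVP in the gas phase. The path shows a -40.0 kcal/mol reaction energy in electronic energy between the minima at the two ends of the path at ωB97M-V/def2-TZVP//B3LYP-D3(BJ)/def2-SVP in the gas phase.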